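`FC(F)(F)[C:9]#[N+:8][S-:7].CO[C:1]1=[CH:6]CCCC1=O>>CO[C@:1]12C(=O)CCC[C@H:6]1[C:9](C(F)(F)F)=[N:8][S:7]2`

`[CH:9]#[N+:8][S-:7].CO[C:1]1=[CH:6]CCCC1=O>>CO[C@@:1]12C(=O)CCC[C@@H:6]1[CH:9]=[N:8][S:7]2`

One class holds both reactions shown: taken from left to right as drawn, either one is a 1,3-dipolar cycloaddition of a nitrile sulfide to an alkene.

One group separates the two structures: the trifluoromethyl member has a trifluoromethyl group on C9 of the nitrile sulfide, and the hydrogen member has a hydrogen atom there. The left-hand side of each reaction holds two molecules. One is the nitrile sulfide, a chain running from C9 through N8 to S7, with a triple bond between C9 and N8, a formal positive charge on N8 and a formal negative charge on S7. The other is a six-membered ring ketone with a double bond between C1 and C6, a methoxy group on C1 and the ketone carbon next to C1.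

The right-hand side of each reaction holds one molecule. For both members, the new bonds are C9-C6 and S7-C1. C6-C1 drops to a single bond, and C9-N8 is drawn as a double bond. The formal charges on N8 and S7 are gone. C1 and C6 are each bonded to four atoms. The new ring runs through C1, C6, C9, N8 and S7, and it shares the C6-C1 bond with the old ring. As drawn, the product is a five-membered ring fused to a six-membered ring.

The changed group sits directly on C9, an atom whose bonds change, on both sides of each reaction. On the left-hand side, C9 is the triply bonded end of the nitrile sulfide; on the right-hand side, C9 is the ring carbon bonded to C6 and double-bonded to N8.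

A difference of 1.0 kcal/mol or less is too close to call; above that, the lower reaction energy is the more negative or less positive one; right-hand side less left-hand side, taken between the separate, relaxed molecules of the two sides: that is either member's reaction energy; the reaction energies compared are electronic ones, for the gas phase; the structures of reactants and products were optimised once, at B3LYP-D3(BJ)/def2-SVP, and both levels use them.

The trifluoromethyl member's reaction energy at B3LYP-D3(BJ)/def2-SVP amounts to -49.4 kcal/mol, the hydrogen member's to -41.5 kcal/mol: the trifluoromethyl member is lower in reaction energy by 7.9 kcal/mol.

The reaction energies at B3LYP-D3(BJ)/def2-TZVP are -44.6 kcal/mol (the trifluoromethyl member) and -37.8 kcal/mol (the hydrogen member); the two differ by 6.8 kcal/mol, with the trifluoromethyl member the lower.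

Subtracting the trifluoromethyl member's reaction energy from the hydrogen member's gives the energy of a formal exchange: the hydrogen member's reaction forwards, the trifluoromethyl member's backwards.

The step from B3LYP-D3(BJ)/def2-SVP to B3LYP-D3(BJ)/def2-TZVP changes the reaction energy of the trifluoromethyl member by +4.8 kcal/mol and that of the hydrogen member by +3.7 kcal/mol; the difference reads +7.9 kcal/mol at B3LYP-D3(BJ)/def2-SVP and +6.8 kcal/mol at B3LYP-D3(BJ)/def2-TZVP and so changes by 1.1 kcal/mol.

The count for this class covers 1,131 pairs built from 621 reactions: by size, reaction energies shift by 3.6 kcal/mol in the median and differences change by 0.5 kcal/mol; eight in ten differences change by no more than 1.1 kcal/mol; for the 879 pairs that can be ranked at B3LYP-D3(BJ)/def2-SVP, the ranking at B3LYP-D3(BJ)/def2-TZVP is the same in 820, reversed in none and too close to call in 59; this pair is part of that count.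

If a further pair from the class is to be judged, estimate the difference at B3LYP-D3(BJ)/def2-TZVP by the one at B3LYP-D3(BJ)/def2-SVP; eight times out of ten the two lie within 1.1 kcal/mol; of the 879 ranked pairs the ranking survives in 820; the 0.5 kcal/mol of a difference compares with 3.6 kcal/mol for a reaction energy on its own: at least double; what is measured is the change of level, not the error of either level.

This pair: a change of 1.1 kcal/mol in the difference, within the 1.1 kcal/mol that covers eight pairs in ten; at B3LYP-D3(BJ)/def2-SVP as at B3LYP-D3(BJ)/def2-TZVP, the lower reaction energy belongs to the trifluoromethyl member.

How often such an estimate holds was counted on some computed cases of the class; for further cases it may hold less often.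

The reaction energies are better taken from ωB97M-V/def2-TZVP, which on the same geometries gives -57.7 kcal/mol for the trifluoromethyl member and -48.2 kcal/mol for the hydrogen member.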